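The ring of four atoms in which the bonds change stands at the saddle point of this reaction: `[CH2:8]=[CH2:7].[H]/N=[C:9](\ON)[NH:4]C>>[H]/N=[C:9](\ON)[CH2:8][CH2:7][NH:4]C`. A carbon-carbon bond forms, a carbon-nitrogen bond forms, a carbon-nitrogen bond breaks and a carbon-carbon double bond becomes a single bond: this pattern the step shares with the other members of its class, steps that start from two molecules, all from a public data set, all recomputed at one level. Membership goes by the changing bonds and by which of them share an atom, not by what else the molecules bear; the largest member has 10 non-hydrogen atoms. One partner, `[CH2:8]=[CH2:7]`, is ethene: C7 and C8 are joined by a double bond, and each of them is a methylene end bearing two hydrogens. The other partner, `[H]/N=[C:9](/[NH:4]C)ON`, is built round C9, which bears no hydrogen and carries three groups: an imine nitrogen with one hydrogen, doubly bonded to C9; an oxygen that carries an amino group; and N4, singly bonded to C9. N4 bears one hydrogen and a methyl group. The reacting atoms are C7, C8, C9 and N4, two from each molecule. C8-C9 is a new bond, and C7-N4 is a new bond. N4-C9 breaks, and C7-C8 drops to a single bond. Every atom of the two partners stands in the one product, `[H]/N=[C:9](/[CH2:8][CH2:7][NH:4]C)ON`. What is new in it is a chain of two methylene groups between C9 and N4: C9 now bears C8 in place of N4, and N4 bears C7 in place of C9. The two barriers are taken from the separated molecules; one level serves throughout, B3LYP-D3(BJ)/def2-SVP, for geometries and harmonic frequencies too; free energies are for ideal gases at 1 atm each, 298.15 K; in this class two molecules meet at the saddle point. To the electronic barrier are added the changes in zero-point energy and thermal enthalpy and the entropy term, which is minus the temperature times the change in entropy. The electronic barrier of this step, 56.9 kcal/mol, becomes 70.1 kcal/mol in free energy: the correction amounts to +13.2 kcal/mol. At the saddle point the two partners travel and tumble as one body; the free motion that is lost shows in the entropy term, +13.1 kcal/mol by itself. Four in five of 210 counted steps of the class show a correction from +12.6 kcal/mol to +15.5 kcal/mol, median +14.1 kcal/mol; this step's correction lies inside that range. An estimate for a further step of the class: its electronic barrier and 14.1 kcal/mol on top, give or take 1.5 kcal/mol; at least four counted steps in five bear that out. For this step the sum is 71.0 kcal/mol, the computed barrier 70.1 kcal/mol: a gap of 0.9 kcal/mol, inside the margin.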